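The groups on the reacting atoms can be read from the drawn reaction, `C[C@:4]1(c2ccccn2)[CH2:8][C:6](=O)[O:9]1>>C[C:4](c1ccccn1)=[CH2:8].O=[C:6]=[O:9]`. The step drawn here, read from left to right, is a loss of carbon dioxide from a beta-lactone ([2+2] cycloreversion to an alkene). C4 carries a methyl group and a pyridine ring, joined through the ring carbon next to the pyridine nitrogen; its other two bonds go to C8 and O9. C4 bears no hydrogen and is the stereocentre of the reactant as drawn. C8 is a methylene carbon with two hydrogens, bonded to C4 and C6. C6 is the carbonyl carbon of the ester group, bearing an exocyclic oxygen and bonded to C8 and O9. O9 links C6 to C4. The reactant `C[C@:4]1(c2ccccn2)[CH2:8][C:6](=O)[O:9]1` thus holds a four-membered ring made up of C4, C8, C6 and O9, with both substituents on one ring carbon. Two ring bonds break, C8-C6 and C4-O9; they lie on opposite sides of the ring and share no atom. Of the other two ring bonds, C8-C4 rises to a double bond and O9-C6 rises to a double bond. No bond of the methyl group or the pyridine ring is among those that change. The four-membered ring is gone from both products. In `[CH2:8]=[C:4](C)c1ccccn1` the new double bond joins C4 and C8: C4 now bears the methyl group and the pyridine ring and is no longer a stereocentre, and C8 is a methylene end. In `O=[C:6]=[O:9]` C6 bears two double bonds to oxygen, one to O9 and one to the former carbonyl oxygen. Both barriers are electronic energies in the gas phase, counted from the reactant at its lowest located minimum, on geometries from B3LYP-D3(BJ)/def2-SVP. 32.5 kcal/mol at B3LYP-D3(BJ)/def2-SVP, 29.4 kcal/mol at B3LYP-D3(BJ)/def2-TZVP: this step's barrier moves by -3.1 kcal/mol between the two. The class's own record, 167 steps computed alike: a median move of -3.1 kcal/mol, eight of ten from -3.9 kcal/mol to -2.3 kcal/mol: this step lies inside that span. Add the class's median to a barrier at B3LYP-D3(BJ)/def2-SVP: in eight of ten or more of these steps the sum lay within 0.8 kcal/mol of the barrier at B3LYP-D3(BJ)/def2-TZVP; on a next step of the class allow for as much. On this step itself 32.5 kcal/mol with the median added gives 29.4 kcal/mol, 0.0 kcal/mol from the 29.4 kcal/mol at B3LYP-D3(BJ)/def2-TZVP: within that allowance; taken as it is, the barrier at B3LYP-D3(BJ)/def2-SVP misses that at B3LYP-D3(BJ)/def2-TZVP by 3.1 kcal/mol; this step is itself among the 167 steps counted. On the same geometries the more reliable ωB97M-V/def2-TZVP gives this step a barrier of 39.4 kcal/mol.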